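`FC(F)(F)c1ccc([N:9]=[N+:3]=[N-:2])cc1.C/[CH:7]=[CH:5]/[N+](=O)[O-]`

N9-C5 and N2-C7 are the two bonds that have to be made in the reaction drawn as `FC(F)(F)c1ccc([N:9]=[N+:3]=[N-:2])cc1.C/[CH:7]=[CH:5]/[N+](=O)[O-]>>C[C@H:7]1[N:2]=[N:3][N:9](c2ccc(C(F)(F)F)cc2)[C@@H:5]1[N+](=O)[O-]`.

The step drawn here, read from left to right, is a 1,3-dipolar cycloaddition of an azide to an alkene.

What are the two molecules on the left? One is an azide, a chain of three nitrogens running N9, N3, N2, with a formal positive charge on N3 and a formal negative charge on N2. N9 carries a benzene ring, and on that ring the trifluoromethyl group stands para to the azide. The other molecule is an alkene with the double bond C5-C7. C7 carries a methyl group and one hydrogen, C5 carries a nitro group and one hydrogen, and the methyl and nitro groups stand trans across the double bond.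

What stands on the right? There is one molecule, built on a five-membered ring of three nitrogens and two carbons, in the sequence C5, N9, N3, N2, C7. Its one double bond lies between N2 and N3.

What becomes of the bonds already present? No bond breaks outright. C5-C7 drops to a single bond, and N9-N3 drops to a single bond. The formal charges on N3 and N2 are gone from the product.

What sits at the ends of the new bonds? N9-C5 joins the nitrogen bearing the benzene ring to the carbon bearing the nitro group. N2-C7 joins the terminal nitrogen of the azide to the carbon bearing the methyl group. C5 and C7 are stereocentres in the product, each drawn with a defined configuration.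

The geometries come from B3LYP-D3(BJ)/def2-SVP and stay the same at both levels; by reaction energy is meant the difference between the separate, relaxed molecules of the two sides; electronic energies in the gas phase are used throughout.

The reaction energy of this step is -19.7 kcal/mol at B3LYP/def2-SVP, -27.7 kcal/mol at B3LYP-D3(BJ)/def2-SVP; that is a shift of -8.0 kcal/mol.

Over 636 counted steps of this class, the shift has its median at -7.5 kcal/mol; -9.2 kcal/mol to -6.0 kcal/mol holds eight of ten; this step is among those counted and lies inside that span.

On a further step of the class, its reaction energy at B3LYP/def2-SVP less 7.5 kcal/mol stands for the one at B3LYP-D3(BJ)/def2-SVP, give or take 1.7 kcal/mol (how far that span reaches from its median); the margin tells how well the one level can stand in for the other in this class, not how accurate either is.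

Applied to this step, the rule turns -19.7 kcal/mol into -27.2 kcal/mol (less 7.5 kcal/mol), where B3LYP-D3(BJ)/def2-SVP gives -27.7 kcal/mol, 0.5 kcal/mol away, inside the margin.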